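`C=[C:5](C)[C:6](=O)[NH:1][C:4](=O)O`

Three bonds carry this step: C4-C5 forms, while C6-C5 breaks and N1-C4 breaks. The reactant is `C=[C:5](C)[C:6](=O)[NH:1][C:4](=O)O`, and the products are `C=[C:5](C)[C:4](=O)O` and `O=[C:6]=[NH:1]`. Read off the drawing, C5 is the alkene carbon that bears a methyl group, C6 is the carbonyl carbon between C5 and N1, and C4 is the carboxyl carbon on the other side of N1. So the carboxyl group changes its partner, and the reacting atoms N1, C4, C5 and C6 form a ring of four atoms at the transition state. What has to be known before anything is said about that ring? Whose numbers these are.

The RGD1 data set reports no path followed from this saddle point at a DFT level; it assigned the saddle point to this reaction with a trained classifier. The saddle point and the energies are the set's: electronic energies at B3LYP-D3/TZVP in the gas phase, each side as the set optimised it, each molecule on its own. Ours, at B3LYP-D3(BJ)/def2-SVP on the set's geometries, are the bond orders (Wiberg, IAO basis) and the IAO charges.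

How close are the ring atoms at the saddle point? The optimised structure has C4-C5 at 1.73 Å and C6-C5 at 1.91 Å and N1-C4 at 1.58 Å at the transition state. Distances alone do not tell how much bonding is present, and the two breaking bonds need a comparison in bond order. In the calculation, the bond order of N1-C4 at the transition state, 0.70, is larger than that of C6-C5, 0.40. How far has each of the three bonds come in its own change? On the new bond, C4-C5 has made 66% of its change in bond order at the transition state. On the two that break, C6-C5 has made 60% of its change in bond order, and N1-C4 has made 36% of its change in bond order. Set side by side, at the transition state, N1-C4 is less advanced than C4-C5. What of N1-C6, drawn single in the reactant and double in the product? The bond-order analysis shows N1-C6 with a bond order of 1.45 at the transition state. Which side does the saddle point look like? By the computed shares, the transition state is central.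

Only now the question of height. The computed climb is a barrier of 79.8 kcal/mol above the reactant. How do the two sides compare? Between them the calculation finds a reaction energy of 11.4 kcal/mol. The way back has a reverse barrier of 68.4 kcal/mol above the separate products.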